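What has to be made and what has to be broken in `C[C:9]#[N+:4][N-:2]/[CH:8]=[N:1]/c1cc(F)cc(F)c1>>C[c:9]1[n:4][n:2][cH:8][n:1]1-c1cc(F)cc(F)c1`?

As drawn, from left to right, this step is a ring closure of an N-imidoyl nitrile imine to a 4H-1,2,4-triazole.

One bond has to be made, C9-N1, and as drawn no link between two atoms of the chain is cut. The remaining work lies in the bond multiplicities. Start with the open-chain reactant. C9 carries a methyl group and is triply bonded to N4, which bears a formal positive charge. N4 is singly bonded to N2, which bears a formal negative charge. N2 is singly bonded to C8, and C8 carries one hydrogen and is doubly bonded to N1. N1 carries a phenyl ring with fluorine atoms at both meta positions. The product is a neutral five-membered ring of three nitrogen atoms and two carbon atoms, with no formal charges left. Write it with alternating bonds and C9-N4 is a double bond in place of the triple one. N2-C8 rises to a double bond, and C8-N1 drops to a single bond. C9 now has the methyl carbon, N4 and N1 as its partners. N1 has C8, C9 and the ring carbon of the aryl group as its partners.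

The energies are electronic, in the gas phase; by reaction energy is meant the difference between the reactant and the product, each at its lowest located minimum; one set of geometries, optimised at B3LYP-D3(BJ)/def2-SVP, serves both levels.

The reaction energy of this step is -46.6 kcal/mol at B3LYP-D3(BJ)/def2-SVP, -54.1 kcal/mol at ωB97M-V/def2-TZVP; that is a shift of -7.5 kcal/mol.

In this class, with 65 steps counted, the median shift is -7.5 kcal/mol, with eight of ten between -8.4 kcal/mol and -6.3 kcal/mol; among those counted, this step lies inside that span.

With a further step of this class in hand, take 7.5 kcal/mol off its reaction energy at B3LYP-D3(BJ)/def2-SVP to estimate the one at ωB97M-V/def2-TZVP, usually to within 1.2 kcal/mol (how far that span reaches from its median); the margin tells how well the one level can stand in for the other in this class, not how accurate either is.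

On this step -46.6 kcal/mol less 7.5 kcal/mol gives -54.1 kcal/mol, which is the value computed at ωB97M-V/def2-TZVP to the tenth; taken over unchanged, the value at B3LYP-D3(BJ)/def2-SVP would lie 7.5 kcal/mol from the one at ωB97M-V/def2-TZVP.

How often such an estimate holds was counted on some computed cases of the class; for further cases it may hold less often.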